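Reaction to work through: `COC[C:5](c1ccoc1)=[O+:4][BH-:8](C)C>>COC[C@H:5](c1ccoc1)[O:4][B:8](C)C`. C5 carries a methoxymethyl group and a furan ring, is double-bonded to O4, and has no hydrogen of its own. O4 carries a formal plus charge and is joined to B8. B8 carries a formal minus charge, two methyl groups and the hydrogen H8. The furan ring has five atoms, one of them oxygen, and its point of attachment is a carbon one atom away from that oxygen. In the methoxymethyl group, a methylene stands between C5 and the ether oxygen, and a methyl group caps that oxygen. H8 starts on boron and ends on carbon, passing between two atoms that are both joined to O4: H8-C5 forms and B8-H8 breaks in the same step. In that step C5-O4 drops to a single bond. In the product, C5 bears the former H8 and is a stereocentre, drawn with one definite configuration. O4 and B8 have lost their formal charges, and B8 now bears no hydrogen.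

A card (the numbers of one class's reactions, counted together) of this reaction's class rests on 31 reactions that we have computed ourselves; each is, as drawn, a hydride shift from boron to carbon in the Lewis adduct of a borane and a carbonyl compound; they all start from the adduct of an aldehyde whose formyl group stands on an aromatic ring, a propanal or 2-methylpropanal with an aromatic ring at position 2, or a ketone with an aromatic ring and a saturated carbon on its carbonyl carbon, and borane or dimethylborane, and have their barrier counted from that adduct, not from the free reactants; in all they have 13 to 18 non-hydrogen atoms. A barrier counts from the minimum at the reactant end of the path; all energies are electronic, at ωB97M-V/def2-TZVP//B3LYP-D3(BJ)/def2-SVP in the gas phase. On the card the middle eight tenths of the barriers run from 10.1 kcal/mol to 13.5 kcal/mol, around a median of 13.2 kcal/mol. Estimating each member by the median of all the others gives a mean absolute error of 1.3 kcal/mol, and 71% of the members come out within two kcal/mol. Made without this reaction, the estimate is 13.2 kcal/mol. The calculation on this reaction itself puts the barrier at 11.9 kcal/mol. The range of eight in ten of the card's barriers has this one inside it. The estimate came out 1.3 kcal/mol too high, a miss about as large as the card's mean error of 1.3 kcal/mol. At the saddle point, eight of ten of the card's reactions show H8-C5 at 1.93 Å to 2.16 Å; estimate 2.07 Å, calculation 1.90 Å; eight of ten of the card's reactions show B8-H8 at 1.24 Å to 1.26 Å; estimate 1.24 Å, calculation 1.27 Å.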